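`COC/[C:5](C)=[S+:7]/[O-:8].COC(=O)[CH:2]=[CH2:6]`

Five atoms, C5, S7, O8, C6 and C2, make up the ring in which the bonds change: `COC/[C:5](C)=[S+:7]/[O-:8].COC(=O)[CH:2]=[CH2:6]>>COC[C@:5]1(C)[S:7][O:8][CH2:6][C@H:2]1C(=O)OC`. The step drawn here, read from left to right, is a 1,3-dipolar cycloaddition of a sulfine (a thiocarbonyl oxide) to an alkene.

On the left, C5 carries a methyl group and a methoxymethyl group and is doubly bonded to S7. S7 bears a formal positive charge, and O8, bonded to S7, bears a formal negative one. In the other molecule, C2 carries the ester group and is doubly bonded to C6, a methylene end. Two bonds form, C5-C2 and O8-C6. C5-S7 drops to a single bond, and C2-C6 drops to a single bond. The saddle point in the calculation has the exo shape, with the ester carbonyl group s-trans to the C2-C6 double bond.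

How high does that saddle point stand? The level is ωB97M-V/def2-TZVP//B3LYP-D3(BJ)/def2-SVP in the gas phase and the energies are given in electronic energy, unless something else is named; a barrier is counted from the separated molecules. For this step the calculation finds a barrier of 20.4 kcal/mol in electronic energy above the separated molecules at ωB97M-V/def2-TZVP//B3LYP-D3(BJ)/def2-SVP in the gas phase.

From which other point can the height of the same saddle point be counted? A second start gives a barrier of 24.2 kcal/mol in electronic energy above the complex of the two partners at ωB97M-V/def2-TZVP//B3LYP-D3(BJ)/def2-SVP in the gas phase.

How far apart do the two starting points lie at the level that supplied the geometries? Counted from the complex of the two partners the barrier in electronic energy at B3LYP-D3(BJ)/def2-SVP in the gas phase is 7.5 kcal/mol higher than counted from the separated molecules. Keep basis-set superposition in mind: with a double-zeta basis, partners that sit close use each other's basis functions, so the complex and the saddle point both come out a few kcal/mol too low relative to the separated molecules.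

What becomes of the barrier when the structures stay as they are and the energy is taken at other levels? Keeping the structures of the saddle point and of the minima on both sides as B3LYP-D3(BJ)/def2-SVP gave them, the barrier in electronic energy above the separated molecules in the gas phase is 8.5 kcal/mol at B3LYP-D3(BJ)/def2-SVP, 19.4 kcal/mol at B3LYP/6-31G(d), 18.9 kcal/mol at B3LYP-D3(BJ)/def2-TZVP, 23.9 kcal/mol at ωB97X-D/def2-TZVP and 20.4 kcal/mol at ωB97M-V/def2-TZVP.

How large is each change, taken on its own, against the level of the geometries? The first of the three concerns the small basis without the dispersion term in its name. In electronic energy in the gas phase, the change from B3LYP-D3(BJ)/def2-SVP to B3LYP/6-31G(d)//B3LYP-D3(BJ)/def2-SVP raises the barrier, counted from the separated molecules, by 10.9 kcal/mol. Next, in electronic energy in the gas phase, the change from B3LYP-D3(BJ)/def2-SVP to B3LYP-D3(BJ)/def2-TZVP//B3LYP-D3(BJ)/def2-SVP raises the barrier, counted from the separated molecules, by 10.5 kcal/mol. Last, in electronic energy in the gas phase, the change from B3LYP-D3(BJ)/def2-SVP to ωB97X-D/def2-TZVP//B3LYP-D3(BJ)/def2-SVP raises the barrier, counted from the separated molecules, by 15.4 kcal/mol.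

Where does the step lead? The drawn product `COC[C@]1(C)SOC[C@H]1C(=O)OC` is a saturated ring of five atoms, with sulfur and oxygen bonded to each other and no formal charges left. The calculation places it at a reaction energy of -25.6 kcal/mol in electronic energy between the minima at the two ends of the path at ωB97M-V/def2-TZVP//B3LYP-D3(BJ)/def2-SVP in the gas phase. Beside that stands a reaction energy of -29.5 kcal/mol in electronic energy between the minima at the two ends of the path at B3LYP-D3(BJ)/def2-SVP in the gas phase.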